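Which bonds have to be made and broken in `CC(C)[C@@H:9]1[CH2:7][c:6]2[cH:2][cH:11][cH:10][cH:5][c:1]21>>CC(C)/[CH:9]=[c:1]1/[c:6](=[CH2:7])[cH:2][cH:11][cH:10][cH:5]1`? The one bond that breaks is C9-C7, and every other change is a change of order between atoms already joined.

The step drawn here, read from left to right, is an electrocyclic ring opening of a cyclobutene.

What is the molecule on the left? The reactant `CC(C)[C@@H:9]1[CH2:7][c:6]2[cH:2][cH:11][cH:10][cH:5][c:1]21` holds a four-membered ring fused to a benzene ring. The four ring atoms are C9, C7, C6 and C1, joined in a cycle from C9 to C7, from C7 to C6, from C6 to C1 and from C1 back to C9. The benzene ring runs through C6, C2, C11, C10, C5 and C1. Atoms C1 and C6 belong to both rings, and C6-C1 is the bond the two rings share.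

What does it become? The product `[CH2:7]=[c:6]1[cH:2][cH:11][cH:10][cH:5]/[c:1]1=[CH:9]\C(C)C` keeps a single ring, the six-membered one. C7 now stands outside that ring as a methylene end on C6, and C9 stands outside it on C1. Two neighbouring ring carbons thus each carry a double bond pointing out of the ring, and the ring itself holds two further double bonds.

What happens at the two outer carbons? C9-C1 rises to a double bond. C6-C7 rises to a double bond. Both are drawn as single bonds in the reactant.

What happens inside the six-membered ring? Its atoms stay joined as they were, while the bonds are redrawn. C6-C1 drops to a single bond. C5-C1 drops to a single bond, and so do C6-C2 and C10-C11. C2-C11 rises to a double bond, and C10-C5 rises to a double bond.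

What do the reacting atoms bear? C9 carries an isopropyl group, attached through its central carbon, and one hydrogen, and it is drawn as a stereocentre in the reactant. C7 carries two hydrogens on both sides of the arrow and bears no other group, so the breaking bond joins a substituted carbon to a bare methylene carbon. C1 and C6 carry no hydrogen, while their ring neighbours C5 and C2 carry one each. In the product as drawn, the isopropyl group stands across the C9-C1 double bond on the side of C5.

Counted from the minimum at the reactant end of the path, the energies are electronic, at B3LYP-D3(BJ)/def2-SVP in the gas phase; how far a bond has come is measured by the share made of its change in Wiberg bond order from end to end of the path. 40.5 kcal/mol is the barrier, +15.2 kcal/mol the reaction energy. At the saddle point C9-C7 measures 2.30 Å (bond order 0.58). The 210 steps of its class, computed alike, have a median of 45% for how far the breaking bond has come at the saddle point, and eight of ten lie between 41% and 49%; here it is 47%: this step lies inside that span. Cut in two at their median reaction energy, -9.5 kcal/mol, these steps part so: the more downhill half has its saddle points at a median of 46%, the other half at 43%: 3 points apart, the more downhill half the further along, but step by step no tie bears it out (a correlation of +0.08 between reaction energy and progress): in this class the two halves do not part clearly; this step is of the less downhill half. Taken class by class, 87 classes computed alike: the classes' saddle points lie at a median of 27% in the third with the most downhill median reaction energies (-107.9 kcal/mol to -31.5 kcal/mol), 39% in the middle third, 51% in the third at the uphill end (-9.5 kcal/mol to +39.7 kcal/mol); this step's class, at -9.5 kcal/mol, belongs to the last third; for related steps textbooks know this direction, the more downhill the earlier the saddle point, as the Hammond postulate; inside this step's own class, as said, the halves do not show it. A next step of this step's class has 4 points to allow for around the class's median: eight of ten or more of its steps keep within that.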